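Which bonds does the step `N[C:6](=[N:7]/O)/[CH:5]=[CH:2]/N>>N[C@@:6]12[N:7](O)[C@@H:5]1[C@H:2]2N` make and change, and what correction and margin go with its barrier? The class of this step gathers steps that start from one molecule, drawn from a public data set and recomputed at one level, in each of which, as here, a carbon-carbon bond forms, a carbon-nitrogen bond forms, a carbon-carbon double bond becomes a single bond and a carbon-nitrogen double bond becomes a single bond. For the class it counts which bonds change and which of them share an atom, nothing else in the molecule; no member has more than 9 non-hydrogen atoms.

Two bonds have to be made, C6-C2 and C5-N7, and the drawing shows none that breaks outright. C5-C2 drops to a single bond, and C6-N7 drops to a single bond. The reactant is an open chain in which the atoms N7, C6, C5 and C2 follow one another, with its two double bonds joined through the single bond between C6 and C5. C2, at the carbon end of this chain, carries one hydrogen and an amino group. C5 carries one hydrogen, C6 carries an amino group, and N7 carries a hydroxy group. Each new bond links two atoms that share a neighbour: C5 stands between C6 and C2, and C6 stands between C5 and N7. The product is an isomer of the reactant with two three-membered rings that share the C6-C5 bond: an all-carbon ring of C6, C5 and C2, and a ring of C6, C5 and N7. C6 now bears four non-hydrogen neighbours, and N7 bears three single bonds.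

Both barriers count from the minimum at the reactant end of the path, at B3LYP-D3(BJ)/def2-SVP in the gas phase, with geometries and harmonic frequencies of that level; in this class one molecule passes through the saddle point. No vibration is ever at rest; what all of them keep at absolute zero is the zero-point energy, and its change enters the barrier. In electronic energy the barrier is 94.5 kcal/mol, with zero-point energy 92.7 kcal/mol: this step's correction comes to -1.8 kcal/mol. Over 77 counted steps of the class: a median correction of -1.9 kcal/mol, -2.8 kcal/mol to -0.5 kcal/mol for four in five; this step's correction lies inside that range. Taking 1.9 kcal/mol off the electronic barrier of each of these steps gave the one with zero-point energy to within 1.4 kcal/mol in at least four cases in five: the margin to keep. Here: 94.5 kcal/mol less 1.9 kcal/mol leaves 92.6 kcal/mol, against 92.7 kcal/mol computed: 0.1 kcal/mol apart, inside the margin.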